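The forecaster thought of a hydrogen shift coupled to the opening of the small ring as soon as it saw `C[C:8]1([CH2:4]N)C[N:6]1[CH:3]=[CH2:2]`. Notes to self on what the drawing says before I follow that reasoning. The reactant holds a three-membered ring made of N6, C8 and one unlabelled methylene carbon. N6 carries the vinyl group, C3 next to the nitrogen and C2 at the end. C8 carries a methyl group and the aminomethyl carbon C4, and H4 is one of the hydrogens on C4. The product is `C/[C:8](C/[N:6]=[CH:3]/[CH3:2])=[CH:4]\N`, an open chain. Going from one drawing to the other, C4-H4 breaks, C2-H4 forms, and C8-N6 breaks. In the same step C8-C4 rises to a double bond, C3-N6 rises to a double bond, and C2-C3 drops to a single bond. The atoms C2, C3, N6, C8, C4 and H4 make up the loop through which all this runs.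

Now the reasoning from the structures alone. The forecaster reasoned that opening the three-membered ring would release energy, so that stretching the ring bond to nitrogen should cost less than in an ordinary open-chain case. It thought the amino group on C4 would support the developing double bond next to it. The forecaster argued that the lone pair on N6 should make the vinyl end ready to take up the migrating hydrogen. The methyl group on C8 was thought to weaken the ring bond further. From these points the forecaster expected a saddle point with the ring bond clearly stretched. The hydrogen should sit roughly between its two carbons, with its old bond stretched only moderately. The forecaster judged that both processes would be partly done at the top, and that the position of the saddle point along the path should therefore be central. With ring opening and nitrogen assistance both helping, the barrier was expected to come out on the friendly side for a reaction of this type.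

On to the computed geometry, bond by bond. The hydrogen starts with a C4-H4 distance of 1.10 Å at the reactant end of the path, and at the top of the path the optimised structure has a C4-H4 distance of 1.41 Å at the transition state. The forecast of 1.32 Å for C4-H4 is 0.09 Å shorter than the calculated value and counts as a hit. On the receiving side the same structure shows a C2-H4 distance of 1.49 Å, and for the pair of contacts to the hydrogen, C4-H4 at the transition state, 1.41 Å, is shorter than C2-H4, 1.49 Å. The ring bond is the next one to look at. It begins as a C8-N6 distance of 1.45 Å at the reactant end of the path and the saddle point has a C8-N6 distance of 2.01 Å at the transition state. For this ring bond, the forecast of 2.05 Å for C8-N6 is 0.04 Å longer than the calculated value and counts as a hit.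

Bond orders come next. A convention for my later self: charges are IAO charges and bond orders are Wiberg bond orders in the IAO basis, at B3LYP-D3(BJ)/def2-SVP. For the hydrogen's old bond, C4-H4 has made 50% of its change in bond order at the transition state. For its new bond, C2-H4 has made 43% of its change in bond order. For the ring bond, C8-N6 has made 65% of its change in bond order. The three bonds that only shift their order show a C8-C4 bond order of 1.36, a C3-N6 bond order of 1.52 and a C2-C3 bond order of 1.38. Over the forming and breaking set, the three forming and breaking bonds have made 53% of their change in bond order on average, and the calculation also reports a synchronicity of 0.88 at the transition state. About the way the path runs, along the path the bonds change in one stage, and along the path C4-H4 and C2-H4 change together. On where the saddle point sits, the blind forecast that the transition state would be central holds: the saddle point is central.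

A quick look at charges, each beside its starting value. N6 goes from -0.23 e on N6 at the reactant end of the path to -0.32 e on N6 at the transition state. The migrating hydrogen has 0.14 e on H4 at the reactant end of the path and 0.15 e on H4 at the transition state.

Energies come at the end, and they need their convention too: the level is ωB97M-V/def2-TZVP//B3LYP-D3(BJ)/def2-SVP in the gas phase and the energies are given in electronic energy, unless something else is named; a barrier is counted from the minimum at the reactant end of the path. Between the two ends the step has a reaction energy of -20.5 kcal/mol in electronic energy between the minima at the two ends of the path at ωB97M-V/def2-TZVP//B3LYP-D3(BJ)/def2-SVP in the gas phase. For the height of the climb I keep two other functionals for reference. One gives a barrier in electronic energy above the minimum at the reactant end of the path at B3LYP-D3(BJ)/def2-SVP in the gas phase that comes to 38.3 kcal/mol. Another gives a barrier in electronic energy above the minimum at the reactant end of the path at M06-2X/def2-TZVP//B3LYP-D3(BJ)/def2-SVP in the gas phase that comes to 45.3 kcal/mol. The value I will quote is a barrier in electronic energy above the minimum at the reactant end of the path at ωB97M-V/def2-TZVP//B3LYP-D3(BJ)/def2-SVP in the gas phase that comes to 43.5 kcal/mol. Against that number, the blind forecast of 32.0 kcal/mol for the barrier in electronic energy above the minimum at the reactant end of the path at ωB97M-V/def2-TZVP//B3LYP-D3(BJ)/def2-SVP in the gas phase lies 11.5 kcal/mol under the calculated value.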